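The forecaster thought first of the linear carbon-nitrogen-sulfur unit in one molecule and the carbon-carbon double bond in the other. The reaction as drawn is `c1ccc([C:3]#[N+:8][S-:5])cc1.CCO[C:1](C)=[CH2:4]>>CCO[C@@:1]1(C)[S:5][N:8]=[C:3](c2ccccc2)[CH2:4]1`. The step drawn here, read from left to right, is a 1,3-dipolar cycloaddition of a nitrile sulfide to an alkene. Partner A is `[S-:5][N+:8]#[C:3]c1ccccc1`, which bears C3, S5 and N8, and partner B is `[CH2:4]=[C:1](C)OCC`, which bears C1 and C4. In the drawing, C3 bears the phenyl group, C4 is the terminal methylene, and C1 bears the ethoxy and methyl groups. The new bonds are C3-C4 and S5-C1, and C4-C1 drops to a single bond. The product is a five-membered ring with sulfur and nitrogen as neighbours.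

The forecaster reasoned that the ethoxy group would push electron density onto C4, and that C1 would best tolerate building positive charge. It reasoned that C3 would be the electrophilic end of the dipole. The forecaster expected the C3-C4 contact to lead, and it pictured the sulfur approaching C1 from farther away. The forecaster thought that the long and diffuse orbitals of sulfur would allow bonding at a considerable separation. It expected S5-C1 to stay much longer than C3-C4 at the transition state. The forecaster assumed that the dipole would have low-lying unoccupied orbitals, and it reasoned that an electron-rich alkene would then give a small gap and keep the barrier down. The forecaster argued that two new sigma bonds and a cyclic imine would make the step strongly exothermic, so the transition state should come early with both forming bonds still long.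

Energies come next, and what follows is enthalpy at ωB97M-V/def2-TZVP on geometries from B3LYP-D3(BJ)/def2-SVP in the gas phase, with each barrier counted from the separated molecules, wherever nothing else is named. The frontier orbitals of the pair offer a starting point: the gap from the HOMO of partner B to the LUMO of partner A at B3LYP-D3(BJ)/def2-SVP, 4.1 eV, is smaller than the gap from the HOMO of partner A to the LUMO of partner B at B3LYP-D3(BJ)/def2-SVP, 6.7 eV. Bending the two molecules into their saddle-point shapes has a price, and the electronic distortion energy of partner A at B3LYP-D3(BJ)/def2-SVP in the gas phase, 15.4 kcal/mol, is larger than that of partner B, 7.3 kcal/mol. Against that price stands an electronic interaction energy of -16.2 kcal/mol between the two distorted partners at the transition state at B3LYP-D3(BJ)/def2-SVP in the gas phase. The climb first appears as a barrier of 6.4 kcal/mol in electronic energy above the separated molecules at B3LYP-D3(BJ)/def2-SVP in the gas phase. The figure for comparison is a barrier of 13.7 kcal/mol in enthalpy above the separated molecules at ωB97M-V/def2-TZVP//B3LYP-D3(BJ)/def2-SVP in the gas phase. The blind forecast of 12.0 kcal/mol for the barrier in enthalpy above the separated molecules at ωB97M-V/def2-TZVP//B3LYP-D3(BJ)/def2-SVP in the gas phase turned out 1.7 kcal/mol too low, which counts as a hit. For the step as a whole, the calculation has a reaction energy that comes to -46.3 kcal/mol in enthalpy between the separate, relaxed molecules of the two sides at ωB97M-V/def2-TZVP//B3LYP-D3(BJ)/def2-SVP in the gas phase.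

Geometry comes next. The optimised saddle point has C3-C4 at 2.17 Å at the transition state, and the path ends with C3-C4 at 1.52 Å at the product end of the path. The blind forecast of 2.20 Å for C3-C4 at the transition state turned out 0.03 Å too long, which counts as a hit. At the sulfur end, the same structure has S5-C1 at 3.06 Å, and the path ends with S5-C1 at 1.90 Å at the product end of the path. The blind forecast of 2.70 Å for S5-C1 at the transition state turned out 0.36 Å too short.

Charges are IAO charges and bond orders are Wiberg bond orders in the IAO basis, at B3LYP-D3(BJ)/def2-SVP. How far have the bonds come at the saddle point? The two forming bonds show a bond order of 0.33 for C3-C4 at the transition state and a bond order of 0.16 for S5-C1. Of the bonds already present, the structure shows a bond order of 2.10 for C3-N8 and a bond order of 1.51 for C4-C1. In terms of progress, C3-C4 has made 33% of its change in bond order, and S5-C1 has made 18% of its change in bond order. On average the two forming bonds stand at 25% of their change in bond order. Along the path S5-C1 lags behind C3-C4, and the path has a single stage. The blind forecast that the transition state would be early holds: the saddle point is early.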